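Start with what sits around the reacting atoms in `[CH3:8][OH:4].COC(OC)/[CH:3]=[N:1]/C>>[CH2:8]=[O:4].COC(OC)[CH2:3][NH:1]C`. As drawn, from left to right, this step is an uncatalysed transfer of two hydrogens from an alcohol to an imine. The alcohol is methanol, `[CH3:8][OH:4]`: C8 carries three hydrogens, one of them H8, and O4 as its fourth neighbour, and O4 carries H4. The imine is `C/[N:1]=[CH:3]/C(OC)OC`. Its double bond joins C3 and N1. N1 bears a methyl group. C3 bears one hydrogen of its own and, next door, a carbon that holds one hydrogen and two methoxy groups, a dimethyl acetal. The two acetal oxygens lie two bonds from C3. Neither molecule carries a ring or a formal charge. Six named atoms carry the change: C8, O4, H8 and H4 from the alcohol, C3 and N1 from the imine. The acetal carbon with its two methoxy groups appears unchanged on the right of the arrow, and so does the methyl group on N1.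

Two hydrogens change owner. H8 passes from carbon to carbon: H8-C8 breaks and H8-C3 forms. H4 passes from oxygen to nitrogen: O4-H4 breaks and H4-N1 forms. The two heavy-atom bonds at the centre change in order: C8-O4 rises to a double bond, and C3-N1 drops to a single bond. New on the right are formaldehyde, `[CH2:8]=[O:4]`, with two hydrogens left on C8, and the secondary amine `C[NH:1][CH2:3]C(OC)OC`, in which C3 is a methylene group carrying the former H8 and N1 bears the former H4 beside its methyl group and C3.

On geometries from B3LYP-D3(BJ)/def2-SVP throughout: electronic energies in the gas phase, with barriers from the separated molecules. This step's barrier reads 30.1 kcal/mol at M06-2X/def2-TZVP and 30.5 kcal/mol at ωB97M-V/def2-TZVP, a move by +0.4 kcal/mol. Among the 92 steps of its class computed alike the median move is -0.2 kcal/mol; between -0.6 kcal/mol and +0.2 kcal/mol lie eight of ten: this step lies over the upper end of that span. A small median move, -0.2 kcal/mol: what counts on a next step of this class computed alike is the allowance, 0.4 kcal/mol around the barrier at M06-2X/def2-TZVP with the median added: it held in eight of ten or more of these steps. On this step itself 30.1 kcal/mol with the median added gives 29.9 kcal/mol, 0.6 kcal/mol from the 30.5 kcal/mol at ωB97M-V/def2-TZVP: outside that allowance; with nothing added the two barriers lie 0.4 kcal/mol apart; this step is itself among the 92 steps counted.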